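How far along the path does the saddle point lie when a carbonyl group is taken up into a new five-membered ring? The step under discussion is drawn as `FC(F)[C:9]#[N+:2][S-:7].C1CC[C:5](=[O:1])C1>>FC(F)[C:9]1=[N:2][S:7][O:1][C:5]12CCCC2`. The step drawn here, read from left to right, is a 1,3-dipolar cycloaddition of a nitrile sulfide to a carbonyl group. This way round is computed here as a rival to the other one; whether partners of these two kinds take it in an experiment is not said here. Partner A is `FC(F)[C:9]#[N+:2][S-:7]`, which bears N2, S7 and C9, and partner B is `[O:1]=[C:5]1CCCC1`, which bears O1 and C5.

Reading the drawing, two bonds form, C9-C5 and S7-O1, and each links partner A to partner B. The atoms C9, N2, S7, O1 and C5 make up the new ring. C9 carries the difluoromethyl group, which stands directly on a reacting atom. On the other side, C5 is the carbonyl carbon of a five-membered carbocycle, and four methylene groups complete that ring. In the product, C5 belongs to both rings. C9-N2 is drawn triple on the left and double on the right, and C5-O1 drops to a single bond. In the drawing of partner A, S7 carries a formal negative charge and N2 a formal positive one; the product is drawn with neither.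

Three questions stand open. How long are the two new contacts at the saddle point, and how much bond order has each acquired? Which partner gives up electrons? And what does bending the two partners into shape cost?

The optimised structure has 2.00 Å for C9-C5 and 2.44 Å for S7-O1 at the transition state. The closed ring has a C9-C5 distance of 1.53 Å at the product end of the path and an S7-O1 distance of 1.71 Å. Bond orders are Wiberg bond orders in the IAO basis and charges are IAO charges, at B3LYP-D3(BJ)/def2-SVP. Expressed as progress, C9-C5 has covered 44% of the way to its product bond order at the transition state, and S7-O1 has covered 31% of the way to its product bond order. The two forming bonds have made 38% of their change in bond order on average. The multiple bonds of the partners stand at C9-N2 with a bond order of 2.02 and C5-O1 with a bond order of 1.52. The transition state is early. The path has a single stage, with a synchronicity of 0.83 at the transition state.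

Turning to the electrons, partner A has given up 0.18 e of charge at the transition state, and partner B has taken up 0.18 e of charge at the transition state. On S7 the charge goes from -0.06 e on S7 at the reactant end of the path to 0.29 e on S7 at the transition state. The carbonyl carbon of partner B goes from 0.40 e on C5 at the reactant end of the path to 0.28 e on C5 at the transition state. On the orbital side, the gap from the HOMO of partner A to the LUMO of partner B at B3LYP-D3(BJ)/def2-SVP, 6.1 eV, is larger than the gap from the HOMO of partner B to the LUMO of partner A at B3LYP-D3(BJ)/def2-SVP, 5.1 eV.

How high, then, is the climb? Barriers are counted from the complex of the two partners; unless something else is named they are given in electronic energy, in the gas phase, at ωB97M-V/def2-TZVP//B3LYP-D3(BJ)/def2-SVP. The calculation gives a barrier of 30.5 kcal/mol in electronic energy above the complex of the two partners at ωB97M-V/def2-TZVP//B3LYP-D3(BJ)/def2-SVP in the gas phase. What does it cost to bend each partner into shape? The 21.3 kcal/mol of electronic energy to distort partner A, the 15.3 kcal/mol of electronic energy to distort partner B and the electronic interaction energy of -19.8 kcal/mol between them add up to the barrier of 16.8 kcal/mol in electronic energy above the separated molecules at B3LYP-D3(BJ)/def2-SVP in the gas phase. Where does the step end? The path closes with a reaction energy in electronic energy between the minima at the two ends of the path at ωB97M-V/def2-TZVP//B3LYP-D3(BJ)/def2-SVP in the gas phase that comes to -21.9 kcal/mol.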